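`[CoH:7]<-1(<-[C-:1]#[O+:5])(<-[C-]#[O+])(<-[CH2:4]=[CH:6]1c1n(c([nH]c(c1C)=O)=O)COCC[OH:2])<-[P:8](C)(C)c1ccccc1`

Both sides of the step keep the same pyrimidinedione ring, with its ring methyl group and its ether arm ending in a hydroxyl group, and both keep Co7 as the metal. The step reads as follows: `[CoH:7]<-1(<-[C-:1]#[O+:5])(<-[C-]#[O+])(<-[CH2:4]=[CH:6]1c1n(c([nH]c(c1C)=O)=O)COCC[OH:2])<-[P:8](C)(C)c1ccccc1>>[Co:7](<-[C-]#[O+])(<-[C-:1]#[O+:5])([CH2:4][CH2:6]c1c(C)c([nH]c(=O)n1COCC[OH:2])=O)<-[P:8](c1ccccc1)(C)C`. What happens here is an insertion of an alkene into a cobalt-hydrogen bond that gives the linear alkyl. The ligands on Co7 at the start include dimethylphenylphosphine and two carbon monoxide ligands. Co7 also holds H7 and the alkene C4-C6, and C6 carries the pyrimidinedione ring. The atom to follow is H7, while C4 stays on Co7 throughout. C6-H7 forms while Co7-H7 and Co7-C6 turn into an agostic contact. OrbMol v2 (a neural network potential) produced both energies and geometries; OrbMol v2 imitates ωB97M-V/def2-TZVPD, and a small network taught at that level on like steps corrected geometries and energies alike. The drawing leaves several matters open. Which spin state do the points carry? All three points were treated with paired spins, as a singlet. How many ways of setting the groups around the metal enter this account? One arrangement of the ligands was computed. Which sites of the molecule were tried? No other reactive group of the molecule was tried. How does the alkene lie on the metal as H7 departs? At the start the alkene lies across the line from Co7 to H7, and at the saddle point it is still partly turned. Where does the phosphorus atom stand as the step runs? On Co7, P8 starts beside H7, and at the end it still stands beside H7. What becomes of the metal's hold on the new carbon-hydrogen unit? At the end H7 and C6 are held by Co7 in an agostic contact, which the drawing does not show. Does the hydroxyl hydrogen H2 reach the carbonyl oxygen O5? The distance H2···O5 stands at 4.9 Å at the saddle, against 6.4 Å in the reactant form and 2.2 Å in the product form. The lengths at the moving atom come first. Co7-H7 moves from 1.47 Å in the reactant form to 1.50 Å at the saddle and to 1.86 Å in the product form, and at the transition state C6-H7 is 1.59 Å, in the product form 1.14 Å. Co7-C6 passes from 2.07 Å in the reactant form to 2.10 Å at the saddle point and to 2.26 Å in the product form, while C6-C4 moves from 1.40 Å through 1.42 Å in the transition structure to 1.52 Å. Co7-C4 is 2.03 Å at the transition state and 1.95 Å in the product form, and Co7-C1 moves from 1.81 Å through 1.76 Å at the saddle to 1.75 Å. At the transition state the angle C4-Co7-H7 comes to 86°, and at the saddle point the angle Co7-H7-C6 comes to 86°. Counting starts at the starting minimum, in gas-phase electronic energy. The step meets a barrier that comes to 10.4 kcal/mol. The path was traced from a single starting conformer. The second minimum sits 2.6 kcal/mol below the first, and the product form faces a return barrier of 13.0 kcal/mol. The electronic energies include no zero-point energy, and a hydrogen moves in this step. Which carbon ends on cobalt was set by the drawing and not found by the calculation.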